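`CCOC(=O)[C@H:6]([CH:7]=[CH2:5])[O:1][C:4](C(Cl)(Cl)Cl)=[NH:2]`

Which bonds change in this step, and what stands at each reacting atom?

Start from the drawing, with the ethyl ester group on C6 and the trichloromethyl group on C4: `CCOC(=O)[C@H:6]([CH:7]=[CH2:5])[O:1][C:4](C(Cl)(Cl)Cl)=[NH:2]>>CCOC(=O)/[CH:6]=[CH:7]\[CH2:5][NH:2][C:4](C(Cl)(Cl)Cl)=[O:1]`. The step drawn here, read from left to right, is a [3,3]-sigmatropic rearrangement of an allylic imidate to an amide (the Overman type).

On the left stands a single molecule, an ethyl ester. Its C6 carries four different partners: the carbonyl carbon of the ester group, a hydrogen, the oxygen O1 and the vinyl group built from C7 and C5. That makes C6 a stereocentre, and the drawing gives it a definite configuration. C7 bears one hydrogen, and C5 is a methylene end. O1 links C6 to C4. C4 is double-bonded to the nitrogen N2, which bears one hydrogen.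

On the right stands an isomer of that molecule, a secondary amide of trichloroacetic acid. C4 is now the amide carbonyl carbon, with O1 as its carbonyl oxygen. N2 bears a hydrogen and the methylene carbon C5. From C5 the chain runs on through C7 to C6, which holds the ethyl ester group and one hydrogen. C6 is a stereocentre on the left side alone. The new double bond between C6 and C7 is drawn with the ester group and C5 on the same side.

On the product side, N2-C5 forms as a new bond, and O1-C6 breaks. C4-O1 rises to a double bond, while N2-C4 drops to a single bond. C6-C7 rises to a double bond, while C7-C5 drops to a single bond.

A reaction energy is the difference between the reactant and the product, each at its lowest located minimum; all energies are electronic energies in the gas phase; both levels are run on one set of geometries, from B3LYP-D3(BJ)/def2-SVP. From B3LYP-D3(BJ)/def2-SVP to B3LYP-D3(BJ)/def2-TZVP this step's reaction energy goes from -27.2 kcal/mol to -24.7 kcal/mol; the shift is +2.5 kcal/mol. In this class, with 279 steps counted, the same change of level shifts the reaction energy by +1.6 kcal/mol in the median, by +0.6 kcal/mol to +2.5 kcal/mol in eight of ten; this step is among those counted and lies at the upper end of that span. For a further step in this class, add 1.6 kcal/mol to its reaction energy at B3LYP-D3(BJ)/def2-SVP to estimate the one at B3LYP-D3(BJ)/def2-TZVP, usually to within 1.0 kcal/mol, that span's farthest reach from its median; it is the shift's spread that the margin measures: how near either level comes to the true value is another matter. Worked on this step, -27.2 kcal/mol plus 1.6 kcal/mol makes -25.6 kcal/mol, against -24.7 kcal/mol at B3LYP-D3(BJ)/def2-TZVP, a gap of 0.9 kcal/mol, inside the margin.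

How often such an estimate holds was counted on some computed cases of the class; for further cases it may hold less often.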